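In `COC(=O)[C:6]1=[CH:2]C[CH:9]=[CH:5]1.FC(F)[CH:7]=[O:3]>>COC(=O)[C:6]1=[CH:5][C@H:9]2C[C@@H:2]1[C@@H:7](C(F)F)[O:3]2`, the bonds to be made are C2-C7 and C9-O3. Of the bonds already present, C7-O3 drops to a single bond, C2-C6 drops to a single bond and C5-C9 drops to a single bond, while C6-C5 rises to a double bond. The five-membered ring of the first reactant carries the ester group on C6, and C2 and C9 are the two ends of its diene. The aldehyde carbon C7 bears the difluoromethyl group, and O3 is its oxygen. The methylene group between C2 and C9 becomes a bridge of the bicyclic product. As drawn, from left to right, this step is a hetero-Diels-Alder reaction of a diene with a heterodienophile.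

The saddle point was located at B3LYP-D3(BJ)/def2-SVP in the gas phase; there the reacting atoms form a ring of six atoms, and its shape is endo, with the difluoromethyl group as reference. The saddle point and the minima on both sides were optimised at that level, and every other level discussed here is a single point on those structures. Two questions are open for this one case. How high is the barrier at each level, and what does the reaction energy come to?

Unless something else is named, barriers are counted from the separated molecules and given in electronic energy, in the gas phase, at B3LYP-D3(BJ)/def2-SVP. The calculation starts from a barrier of 9.5 kcal/mol at B3LYP-D3(BJ)/def2-SVP in the gas phase, in electronic energy, above the separated molecules. For the step as a whole it has a reaction energy of -17.5 kcal/mol at B3LYP-D3(BJ)/def2-SVP in the gas phase, in electronic energy, between the separate, relaxed molecules of the two sides.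

The next level to consider leaves out the dispersion term. Its single point yields a barrier of 17.7 kcal/mol at B3LYP/def2-SVP//B3LYP-D3(BJ)/def2-SVP in the gas phase, in electronic energy, above the separated molecules. Beside this stands a reaction energy of -10.0 kcal/mol at B3LYP/def2-SVP//B3LYP-D3(BJ)/def2-SVP in the gas phase, in electronic energy, between the separate, relaxed molecules of the two sides. At B3LYP-D3(BJ)/def2-SVP, in electronic energy, the D3(BJ) dispersion term lowers the barrier, counted from the separated molecules, by 8.2 kcal/mol.

Two further levels remain. The first of this pair yields a barrier of 13.5 kcal/mol at M06-2X/6-311+G(d,p)//B3LYP-D3(BJ)/def2-SVP in the gas phase, in electronic energy, above the separated molecules. For the step as a whole it has a reaction energy of -19.1 kcal/mol at M06-2X/6-311+G(d,p)//B3LYP-D3(BJ)/def2-SVP in the gas phase, in electronic energy, between the separate, relaxed molecules of the two sides. Set against B3LYP-D3(BJ)/def2-SVP, M06-2X/6-311+G(d,p)//B3LYP-D3(BJ)/def2-SVP raises the barrier, counted from the separated molecules, by 4.0 kcal/mol; both barriers are in electronic energy in the gas phase. The second of the pair yields a barrier of 15.3 kcal/mol at M06-2X/def2-TZVP//B3LYP-D3(BJ)/def2-SVP in the gas phase, in electronic energy, above the separated molecules. Its counterpart for the whole step is a reaction energy of -17.6 kcal/mol at M06-2X/def2-TZVP//B3LYP-D3(BJ)/def2-SVP in the gas phase, in electronic energy, between the separate, relaxed molecules of the two sides. Set against B3LYP-D3(BJ)/def2-SVP, M06-2X/def2-TZVP//B3LYP-D3(BJ)/def2-SVP raises the barrier, counted from the separated molecules, by 5.8 kcal/mol; both barriers are in electronic energy in the gas phase.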